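`C[CH:6](C)[c:4]1[n:9][o:3][c:5](=O)[o:8]1`

Begin with what the drawing hands you: a ring carbon, C4, that carries an isopropyl group through C6, and next to it a ring nitrogen, N9, bonded to C4 and O3 alone. The reaction as drawn is `C[CH:6](C)[c:4]1[n:9][o:3][c:5](=O)[o:8]1>>C[CH:6](C)[N:9]=[C:4]=[O:8].O=[C:5]=[O:3]`. The step drawn here, read from left to right, is a loss of carbon dioxide from a dioxazolone to an isocyanate (the Lossen type).

What is the reactant? Its ring runs C4, N9, O3, C5, O8 and back to C4, five atoms in all, with N9 joined to O3 and C4 joined to O8. C5 stands between the two ring oxygens and bears a carbonyl oxygen outside the ring. C6 is a carbon with one hydrogen and two methyl groups, and these two methyl groups are the same on both sides of the arrow.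

Which bonds have to change? Compare the labels on the two sides. C6 is bonded to C4 on the left and to N9 on the right, so C6-C4 breaks and C6-N9 forms. The ring opens at two places: N9-O3 breaks and C5-O8 breaks. That leaves two fragments, one holding C4, N9, O8 and the isopropyl group, the other holding C5, O3 and the carbonyl oxygen. C4-O8 rises to a double bond, and O3-C5 rises to a double bond.

What is new on the right? In the isocyanate, N9 bears the isopropyl group, and C4 bears N9 and O8 alone, with a double bond to each. In carbon dioxide, C5 bears O3 and the carbonyl oxygen of the old ring, again with a double bond to each.

Barriers from the reactant at its lowest located minimum, in electronic energy, in the gas phase, on geometries optimised at B3LYP-D3(BJ)/def2-SVP. Between B3LYP-D3(BJ)/def2-SVP and B3LYP-D3(BJ)/def2-TZVP this step's barrier moves by -3.5 kcal/mol: from 37.2 kcal/mol to 33.7 kcal/mol. Eight of ten of the 132 steps of its class computed alike show a move between -4.5 kcal/mol and -3.1 kcal/mol, with a median of -3.9 kcal/mol: this step lies inside that span. What to allow for on a next step of this class computed alike: 0.8 kcal/mol around the barrier at B3LYP-D3(BJ)/def2-SVP with the class's median added, as in eight of ten or more of these steps. This step's own sum, 33.3 kcal/mol, misses its barrier at B3LYP-D3(BJ)/def2-TZVP by 0.4 kcal/mol: within the allowance. With the geometries unchanged, a better level, ωB97M-V/def2-TZVP, gives this step a barrier of 41.2 kcal/mol.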